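A: The forecaster could see the structures, the bonds that change, the level and the medium. It could see no number from the calculation. The reaction as drawn is `CC(C)(C)[C:1]1=[CH:3][C@H:7](C)[C:6](=O)[O:5][CH2:2]1>>CC(C)(C)[C:1](/[CH:3]=[CH:7]\C)=[CH2:2].O=[C:6]=[O:5]`.

B: Walk me round the ring of the reactant, `C[C@H]1C=C(C(C)(C)C)COC1=O`.

A: It has six ring atoms: C1, C3, C7, C6, O5 and C2. C1 bears the tert-butyl group and is doubly bonded to C3. C7 bears the methyl group and is joined to C6, the carbonyl carbon. C6 is bonded to the ring oxygen O5, and O5 reaches C1 through the methylene carbon C2.

B: What happens to it?

A: The step drawn here, read from left to right, is a retro-hetero-Diels-Alder loss of carbon dioxide from a 3,6-dihydro-2-pyranone to a diene.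

B: Then name the changes.

A: C7-C6 and C2-O5 break. C3-C1 drops to a single bond. C7-C3 and C1-C2 each rise to a double bond, and O5-C6 rises to a double bond in the departing carbon dioxide, `O=C=O`. The diene left behind is `C=C(/C=C\C)C(C)(C)C`.

B: What did the forecaster make of the height of the climb?

A: The forecaster reasoned that two strong single bonds must be stretched at once. It judged that a monocyclic unsaturated lactone should be harder to split than a bicyclic adduct.

B: And the two breaking bonds?

A: The forecaster reasoned that the methyl group should stabilise developing radical or allylic character at C7. The forecaster thought that the bond from C7 to the carbonyl carbon should lengthen the more readily in this kind of fragmentation. C7-C6 would therefore be the further-broken bond at the transition state. C2-O5 was expected to trail it, with the stretch at that bond the smaller of the two.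

B: Where on the path should the transition state stand?

A: The forecaster reasoned that both bonds should be substantially but incompletely broken there. It expected the new pi bonds to be partly formed as well. The transition state would then lie in the middle of the path.

B: Now the calculation. What separates the two ends of the path?

A: The level is PBE0-D3(BJ)/def2-TZVP//B3LYP-D3(BJ)/def2-SVP in the gas phase and the energies are given in electronic energy, unless something else is named; a barrier is counted from the minimum at the reactant end of the path. The step comes with a reaction energy in electronic energy between the minima at the two ends of the path at PBE0-D3(BJ)/def2-TZVP//B3LYP-D3(BJ)/def2-SVP in the gas phase that comes to 3.5 kcal/mol.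

B: And the climb?

A: The calculation gives a 49.0 kcal/mol barrier in electronic energy above the minimum at the reactant end of the path at PBE0-D3(BJ)/def2-TZVP//B3LYP-D3(BJ)/def2-SVP in the gas phase. The blind forecast of 38.0 kcal/mol for the barrier in electronic energy above the minimum at the reactant end of the path at PBE0-D3(BJ)/def2-TZVP//B3LYP-D3(BJ)/def2-SVP in the gas phase came out 11.0 kcal/mol too low.

B: Take the carbon-carbon bond that breaks.

A: The path starts with a C7-C6 distance of 1.52 Å at the reactant end of the path and arrives at a C7-C6 distance of 1.78 Å at the transition state. The forecast of 2.30 Å for C7-C6 came out 0.52 Å too long.

B: The carbon-oxygen bond?

A: The computed geometry has a C2-O5 distance of 1.43 Å at the reactant end of the path and then a C2-O5 distance of 2.18 Å at the transition state. The forecast of 1.95 Å for C2-O5 came out 0.23 Å too short.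

B: What does the saddle point look like beyond its distances?

A: By bond order is meant the Wiberg bond order in the IAO basis, by charge the IAO charge, at B3LYP-D3(BJ)/def2-SVP. The two breaking bonds appear as C7-C6 with a bond order of 0.60 at the transition state and C2-O5 with a bond order of 0.28. The remaining bonds on the list come as C7-C3 with a bond order of 1.27, C1-C2 with a bond order of 1.46 and O5-C6 with a bond order of 1.52. The saddle point also has C3-C1 with a bond order of 1.41.

B: What do the charges at the ring oxygen do?

A: The calculation places -0.33 e on O5 at the reactant end of the path and -0.43 e on O5 at the transition state. Its neighbour in the ring carries -0.05 e on C2 at the reactant end of the path and -0.10 e on C2 at the transition state.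

B: How does the sequence run?

A: Along the path the bonds change in one stage, and along the path C7-C6 lags behind C2-O5.

B: How far have the breaking bonds come?

A: C7-C6 stands at 37% of its change in bond order at the transition state, and C2-O5 stands at 70% of its change in bond order. The blind forecast that C7-C6 would be the further-broken bond does not hold. On average the two breaking bonds stand at 53% of their change in bond order. The blind forecast that the transition state would be central holds: this is a central transition state.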